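`O=[C:9]([CH:7]=[N+:4]=[N-:6])[CH2:1]CF>>[N:6]#[N:4].O=[C:9]=[CH:7][CH2:1]CF`

`O=[C:9]([CH:7]=[N+:4]=[N-:6])[CH2:1]Cc1ccc(Cl)cc1>>[N:6]#[N:4].O=[C:9]=[CH:7][CH2:1]Cc1ccc(Cl)cc1`

Taken from left to right as drawn, each of the two reactions is a Wolff rearrangement.

The fluoro member and the 4-chlorophenyl member share one reacting framework. On the left-hand side of each stands a single molecule in which the carbonyl carbon C9 carries the oxygen and is bonded to C1 and to C7, and C7 bears a hydrogen and the diazo unit of N4 and N6. On the right-hand side of each stand two separate molecules: dinitrogen, made of N4 and N6, and a product in which C9 is bonded to the oxygen and to C7, while C7 is bonded to C1. The right-hand side has a bond that the left-hand side lacks: C1-C7 forms. The bonds C1-C9 and C7-N4 break. C9-C7, drawn single on the left, rises to a double bond, and N4-N6, drawn double on the left, is drawn triple on the right. The one group that is changed is the fluoro group in the fluoro member and the 4-chlorophenyl group in the 4-chlorophenyl member. On both sides it stands further off from the atoms whose bonds change, on the unlabelled methylene carbon bonded to C1, with that carbon between it and C1.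

Neither the kind of energy nor the medium changes: each number is an electronic reaction energy in the gas phase; lower means further towards the negative; at 1.0 kcal/mol or less apart, two reaction energies are too close to call; reactants and products keep the structures optimised at B3LYP-D3(BJ)/def2-SVP, at whichever level their energy is computed; one definition serves both members: right-hand side less left-hand side, taken between the separate, relaxed molecules of the two sides.

The fluoro member's reaction energy at B3LYP/def2-SVP amounts to -24.7 kcal/mol, the 4-chlorophenyl member's to -22.8 kcal/mol; the two differ by 1.9 kcal/mol, with the fluoro member the lower.

Taken at B3LYP-D3(BJ)/def2-SVP, the reaction energy is -21.6 kcal/mol in the fluoro member's case and -20.7 kcal/mol in the 4-chlorophenyl member's; with a difference of 0.9 kcal/mol no lower member is named.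

The difference, the 4-chlorophenyl member's reaction energy less the fluoro member's, is itself a reaction energy: that of a formal exchange, the 4-chlorophenyl member's reaction run forwards and the fluoro member's run backwards.

From B3LYP/def2-SVP to B3LYP-D3(BJ)/def2-SVP, +3.1 kcal/mol is the shift of the fluoro member's reaction energy and +2.1 kcal/mol that of the 4-chlorophenyl member's; with its sign, the difference is +1.9 kcal/mol before and +0.9 kcal/mol after the change, 1.0 kcal/mol apart.

Within the class (135 counted pairs from 108 reactions), a pair's difference changes by a median of 0.5 kcal/mol, against 2.8 kcal/mol for a reaction energy alone, both as sizes; in eight pairs out of ten the change is 0.9 kcal/mol or less; 73 pairs can be ranked at B3LYP/def2-SVP, and at B3LYP-D3(BJ)/def2-SVP the ranking is unchanged in 49, reversed in none and lost, as too close, in 24; this pair is one of the pairs counted for the class.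

For a pair of the class that was not counted, take the difference as it stands at B3LYP/def2-SVP and use that value at B3LYP-D3(BJ)/def2-SVP: eight pairs out of ten stay within 0.9 kcal/mol; of the 73 ranked pairs the ranking survives in 49; single reaction energies are shifted at least twice as much, 2.8 kcal/mol against 0.5 kcal/mol in the median; the 0.9 kcal/mol reflects how the differences scatter, not how accurate either level is.

The rule, applied to this pair, misses by 1.0 kcal/mol, outside the 0.9 kcal/mol allowed; at B3LYP/def2-SVP the lower reaction energy belongs to the fluoro member; at B3LYP-D3(BJ)/def2-SVP the call is too close.

How often such an estimate holds was counted on some computed cases of the class; for further cases it may hold less often.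

The reaction energies are better taken from ωB97M-V/def2-TZVP, which on the same geometries gives -33.5 kcal/mol for the fluoro member and -31.8 kcal/mol for the 4-chlorophenyl member.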